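`CC(C)/[CH:6]=[N+:7](/C)[CH2-:9].Cl[C:5]#[CH:4]`

An isopropyl group and one hydrogen sit on C6 of `CC(C)/[CH:6]=[N+:7](/C)[CH2-:9]`. C6 is double-bonded to N7, which carries a methyl group and the formal positive charge. On the other side of N7 stands C9, a methylene end with the formal negative charge. In `Cl[C:5]#[CH:4]`, C4 and C5 are joined by a triple bond, with a chlorine on C5 and a hydrogen on C4. Either end of the chain C6, N7, C9 can meet either end of that triple bond, so the same two molecules face a fork with two branches.

On the substituted carbon at unsubstituted carbon path, `CC(C)/[CH:6]=[N+:7](/C)[CH2-:9].Cl[C:5]#[CH:4]>>CC(C)[C@H:6]1[N:7](C)[CH2:9][C:5](Cl)=[CH:4]1`, the new bonds are C6-C4 and C9-C5. Its product `CC(C)[C@@H:6]1[CH:4]=[C:5](Cl)[CH2:9][N:7]1C` has the chlorine-bearing C5 next to C9. On the substituted carbon at substituted carbon path, `CC(C)/[CH:6]=[N+:7](/C)[CH2-:9].Cl[C:5]#[CH:4]>>CC(C)[C@@H:6]1[N:7](C)[CH2:9][CH:4]=[C:5]1Cl`, the new bonds are C6-C5 and C9-C4. In its product `CC(C)[C@H:6]1[C:5](Cl)=[CH:4][CH2:9][N:7]1C`, C5 and its chlorine stand next to C6 and its isopropyl group. Each branch forms two bonds and closes a ring of five atoms: C4, C5, C6, N7 and C9. In both drawn products C6-N7 drops to a single bond, the triple bond between C4 and C5 becomes a double bond, and the formal charges on N7 and C9 are gone. The two products are isomers, with the same groups in a different arrangement around the ring.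

The forecaster reasoned that joining C6 to C5 would force the isopropyl group and the chlorine to pass one another at the forming bond. Joining C6 to C4 would instead set the isopropyl group beside the small hydrogen on C4 and would leave the chlorine beside the methylene carbon C9. The forecaster thought that the chain would be the electron-rich partner with C6 as its more nucleophilic end, but was probably mistaken about that end, which is more likely the methylene carbon C9. The forecaster argued that the chlorine lone pairs would push the accepting orbital's weight onto the remote carbon C4 and that this carbon would be the more electrophilic site, but this argument is mistaken, since lone-pair donation makes C4 more electron-rich and shifts that weight toward C5. On those premises, the forecaster judged that pairing C6 with C4 would join the best donor carbon to the best acceptor carbon and would also spare the two groups their passage. The forecaster expected that the path joining the substituted carbon C6 to the unsubstituted carbon C4 would have the lower barrier.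

For the energies, the level is ωB97M-V/def2-TZVP//B3LYP-D3(BJ)/def2-SVP in the gas phase, the energies are given in electronic energy and a barrier is counted from the separated molecules, unless something else is named. The blind forecast that the substituted carbon at unsubstituted carbon path would have the lower barrier does not hold: the barrier in electronic energy above the separated molecules at ωB97M-V/def2-TZVP//B3LYP-D3(BJ)/def2-SVP in the gas phase on the substituted carbon at unsubstituted carbon path, -0.6 kcal/mol, and that on the substituted carbon at substituted carbon path, -0.2 kcal/mol, are about the same.

Set side by side, the barrier in electronic energy above the separated molecules at ωB97M-V/def2-TZVP//B3LYP-D3(BJ)/def2-SVP in the gas phase of the substituted carbon at substituted carbon path and that of the substituted carbon at unsubstituted carbon path lie 0.4 kcal/mol apart, which counts as about the same. The substituted carbon at unsubstituted carbon path and the substituted carbon at substituted carbon path lie too close to name a winner.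

What, then, do the two saddle points look like? For the quantities that describe them, charges are IAO charges and bond orders are Wiberg bond orders in the IAO basis, at B3LYP-D3(BJ)/def2-SVP. Along the reaction coordinate, the transition state is early in both paths.

How far has each new bond come? C9-C5 and C6-C4 are about equally far along at the transition state of the substituted carbon at unsubstituted carbon path. Turning to the rival branch, at the transition state of the substituted carbon at substituted carbon path, C6-C5 and C9-C4 are about equally far along. The two paths are about the same in the mean share of their change in bond order that the two forming bonds have made, the charge on C6 and the charge on C9, all at the transition state. For the balance between the two new bonds, the synchronicity at the transition state of the substituted carbon at unsubstituted carbon path, 0.90, is smaller than that at the transition state of the substituted carbon at substituted carbon path, 0.97.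

The carbons that come from chloroacetylene can be set side by side as well. The substituted carbon at unsubstituted carbon path shows a charge of -0.28 e on C4 at the transition state of the substituted carbon at unsubstituted carbon path and a charge of -0.13 e on C5. The substituted carbon at substituted carbon path shows a charge of -0.27 e on C4 at the transition state of the substituted carbon at substituted carbon path and a charge of -0.15 e on C5.

At the far end of each branch stands its ring. For these two products, the reaction energy in electronic energy between the separate, relaxed molecules of the two sides at ωB97M-V/def2-TZVP//B3LYP-D3(BJ)/def2-SVP in the gas phase on the substituted carbon at unsubstituted carbon path, -95.4 kcal/mol, and that on the substituted carbon at substituted carbon path, -94.6 kcal/mol, are about the same. With the method behind the geometries, the barrier in electronic energy above the separated molecules at B3LYP-D3(BJ)/def2-SVP in the gas phase on the substituted carbon at unsubstituted carbon path, -2.9 kcal/mol, and that on the substituted carbon at substituted carbon path, -3.3 kcal/mol, are about the same.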